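`OC[C:4](/[CH:9]=[CH:7]\[CH:3]=[CH2:2])=[CH2:1]>>OC[C:4]1=[CH:9][CH:7]=[CH:3][CH2:2][CH2:1]1`

`CO[Si](OC)(OC)[C:4](/[CH:9]=[CH:7]\[CH:3]=[CH2:2])=[CH2:1]>>CO[Si](OC)(OC)[C:4]1=[CH:9][CH:7]=[CH:3][CH2:2][CH2:1]1`

Read from left to right, both reactions drawn here are of one class: each is a 6 pi electrocyclic ring closure.

One group on one carbon separates the two drawings: C4 carries a hydroxymethyl group in the hydroxymethyl member and a trimethoxysilyl group in the trimethoxysilyl member. The hydroxymethyl group is joined to C4 through its carbon, and the trimethoxysilyl group through its silicon, which also holds three methoxy groups. Each reactant is a triene, an open carbon chain running C1, C4, C9, C7, C3, C2, with double bonds at C4-C1, C7-C9 and C2-C3. C1 and C2 are the two methylene ends of the chain. In both members these ends join and C2-C1 forms. No bond breaks as drawn. C4-C1, C7-C9 and C2-C3 each drop to a single bond, while C9-C4 and C3-C7 each rise to a double bond. The changed group sits on C4, an inner carbon of the chain. C4 is not an end of the new bond, but two of its own bonds change order, and it is directly bonded to C1, which is an end of the new bond. Each product is a six-membered carbon ring with two ring double bonds, a cyclohexadiene that still carries the group of its member.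

At 1.0 kcal/mol or less a gap counts as too close to call; the kind of energy and the level stay the same throughout: electronic energy, at B3LYP-D3(BJ)/def2-SVP; either member's barrier starts from the reactant at its lowest located minimum; one set of geometries, from the gas phase, serves both media.

In the gas phase the barrier is 26.0 kcal/mol for the hydroxymethyl member and 23.2 kcal/mol for the trimethoxysilyl member: the two lie 2.8 kcal/mol apart, and the trimethoxysilyl member has the lower barrier.

The barriers in a conductor-like polarizable continuum model of acetonitrile are 25.8 kcal/mol for the hydroxymethyl member and 22.8 kcal/mol for the trimethoxysilyl member: the trimethoxysilyl member has the lower barrier, by 3.0 kcal/mol.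

From the gas phase to the conductor-like model of acetonitrile the hydroxymethyl member's barrier moves by -0.2 kcal/mol and the trimethoxysilyl member's by -0.4 kcal/mol; with its sign, as the trimethoxysilyl member's barrier less the hydroxymethyl member's, the gap reads -2.8 kcal/mol and then -3.0 kcal/mol: a move of 0.2 kcal/mol.

Among 147 counted pairs that 98 reactions of the class form, a gap moves by 0.2 kcal/mol in the median where a barrier moves by 0.2 kcal/mol (sizes alone), and by 0.5 kcal/mol or less in eight pairs of ten; 93 of the pairs have a gap that is called in the gas phase: in the conductor-like model of acetonitrile the order is kept in 82 of these, turned round in none and too close to call in 11; this pair is one of those counted.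

For a further pair of this class, the estimate of the gap in the conductor-like model of acetonitrile is the gap in the gas phase, to within 0.5 kcal/mol in eight cases of ten; a single barrier moves no further here than a gap: 0.2 kcal/mol in the median against 0.2 kcal/mol; none of these numbers says how accurate the continuum model is.

Worked on this pair: a move of 0.2 kcal/mol, within the allowance of 0.5 kcal/mol; the pair's order holds: the trimethoxysilyl member has the lower barrier in the gas phase and in the conductor-like model of acetonitrile.

How often such an estimate holds was counted on some computed cases of the class; for further cases it may hold less often.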